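`[CH:5]#[N+:4][CH2-:7].C[C:9](C=O)=[CH2:8]>>C[C@@:9]1(C=O)[CH:5]=[N:4][CH2:7][CH2:8]1`

`[CH:5]#[N+:4][CH2-:7].CO[C:9](C)=[CH2:8]>>CO[C@@:9]1(C)[CH:5]=[N:4][CH2:7][CH2:8]1`

The two reactions drawn here belong to one class: read from left to right, each is a 1,3-dipolar cycloaddition of a nitrile ylide to an alkene.

The single change between the two structures sits on C9 of the alkene, an atom that gains a bond in the reaction: the formyl member carries a formyl group there, the methoxy member a methoxy group. In both alkenes C9 also bears a methyl group, and its double-bond partner C8 is a methylene end. The other molecule is the same in both members: a nitrile ylide of three heavy atoms, in which C5, carrying one hydrogen, is triple-bonded to the positively charged N4, and N4 is joined to C7, a methylene carbon with a formal negative charge. In both members C5-C9 and C7-C8 form, and C9-C8 drops to a single bond; no bond breaks as drawn. Each product is a five-membered ring running C9, C5, N4, C7, C8, with a double bond between C5 and N4; the methyl group and the formyl or methoxy group stay on C9.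

At 1.0 kcal/mol or less a gap counts as too close to call; the numbers compared are electronic energies in the gas phase; both members' barriers are counted from the separated molecules; both levels are asked on one set of geometries, optimised at B3LYP-D3(BJ)/def2-SVP.

At M06-2X/def2-TZVP, the formyl member has a barrier of 3.8 kcal/mol and the methoxy member one of 14.0 kcal/mol; the formyl member's is the lower by 10.2 kcal/mol.

For the formyl member the barrier at ωB97M-V/def2-TZVP is 3.8 kcal/mol, for the methoxy member it is 13.6 kcal/mol; between the two lies a gap of 9.8 kcal/mol, the formyl member being the lower.

The barriers move by 0.0 kcal/mol for the formyl member and by -0.4 kcal/mol for the methoxy member between M06-2X/def2-TZVP and ωB97M-V/def2-TZVP; the gap between the two, counted as the methoxy member's barrier less the formyl member's, changes from +10.2 kcal/mol to +9.8 kcal/mol, by 0.4 kcal/mol.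

With 72 pairs of 93 reactions of this class counted, a single barrier moves by a median of 0.3 kcal/mol, the gap of a pair by a median of 0.2 kcal/mol, signs left aside; eight of ten gaps keep within 0.4 kcal/mol; where the gap is called at M06-2X/def2-TZVP, in 62 pairs, the order holds at ωB97M-V/def2-TZVP in 59, turns in none and is too close to call in 3; this pair is one of those counted.

For a further pair of this class, the estimate of the gap at ωB97M-V/def2-TZVP is the gap at M06-2X/def2-TZVP, to within 0.4 kcal/mol in eight cases of ten; a single barrier moves further, though by less than twice as much: 0.3 kcal/mol in the median against 0.2 kcal/mol; these numbers are on the change of level alone, not on how true either level is.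

This pair's gap moves by 0.4 kcal/mol, within the 0.4 kcal/mol that eight of ten keep; the order of the two holds, with the formyl member the lower at M06-2X/def2-TZVP as at ωB97M-V/def2-TZVP.

How often such an estimate holds was counted on some computed cases of the class; for further cases it may hold less often.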